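`C/[N:7]=[N+:4](\C)[N-:1]C(=O)C(F)(F)F.C=CC[CH:6]=[CH2:2]>>C=CC[C@@H:6]1[N:7](C)[N:4](C)[N:1](C(=O)C(F)(F)F)[CH2:2]1`

`CC(=O)[N-:1]/[N+:4](C)=[N:7]/C.C=CC[CH:6]=[CH2:2]>>C=CC[C@@H:6]1[N:7](C)[N:4](C)[N:1](C(C)=O)[CH2:2]1`

The two reactions drawn here belong to one class: read from left to right, each is a 1,3-dipolar cycloaddition of an azimine to an alkene.

The trifluoroacetyl member and the acetyl member start from the same alkene and the same chain of three nitrogens. The alkene is a chain of five carbons with a double bond at each end, and the double bond that reacts lies between C6 and C2. C2 is a terminal methylene carbon. C6 carries the rest of the chain, an allyl group, and that group's double bond stays as it is. The nitrogens are N1, N4 and N7. N7 carries a methyl group and is double-bonded to N4. N4 carries a second methyl group and the formal positive charge. N1 carries the formal negative charge.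

In both reactions, N7-C6 forms and N1-C2 forms. N7-N4 drops to a single bond, and C6-C2 drops to a single bond.

The one group that is changed is the acyl group on N1. The trifluoroacetyl member has three fluorines on the carbon next to the carbonyl, and the acetyl member has three hydrogens there. N1 is one end of the new bond N1-C2, and the changed group sits directly on it.

Each product is a neutral five-membered ring of three nitrogens and two carbons. The ring keeps the acyl group, both methyl groups and the allyl group.

A gap is called only where it is larger than 1.0 kcal/mol; the level and the medium stay the same throughout: B3LYP-D3(BJ)/def2-SVP, in the gas phase; for either member a barrier is the height above the separated molecules; the geometries come from B3LYP-D3(BJ)/def2-SVP for both kinds of energy, the harmonic frequencies from the same level; for the free energies every molecule counts as an ideal gas at 1 atm and 298.15 K; two freely moving molecules have become one body at the saddle point, which trades translation and rotation for vibration, and the free energy counts this trade where the electronic energy does not. The members are compared by their endo transition states, and the exo ones are left out.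

In electronic energy one finds a barrier of 5.3 kcal/mol for the trifluoroacetyl member and of 7.3 kcal/mol for the acetyl member; the gap is 2.0 kcal/mol, and the lower barrier is the trifluoroacetyl member's.

In free energy the barrier is 21.4 kcal/mol for the trifluoroacetyl member and 22.3 kcal/mol for the acetyl member: 0.9 kcal/mol apart, and so too close to call.

The trifluoroacetyl member's barrier moves by +16.1 kcal/mol from electronic energy to free energy, the acetyl member's by +15.0 kcal/mol; the gap between the two, counted as the acetyl member's barrier less the trifluoroacetyl member's, changes from +2.0 kcal/mol to +0.9 kcal/mol, by 1.1 kcal/mol.

Among 189 counted pairs that 162 reactions of the class form, a gap moves by 0.5 kcal/mol in the median where a barrier moves by 15.6 kcal/mol (sizes alone), and by 1.0 kcal/mol or less in eight pairs of ten; among the 117 pairs with a called gap in electronic energy the order is the same in free energy for 98, the other way round for none and too close to call for 19; this pair is among those counted.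

As for a further pair of this class, the gap in free energy is usually found within 1.0 kcal/mol of the gap in electronic energy; a barrier by itself moves by 15.6 kcal/mol in the median, at least twice as far as a gap (0.5 kcal/mol); what is counted is how the change of the kind of energy carries through a pair, not the error of the harmonic treatment.

This pair's gap moves by 1.1 kcal/mol, beyond the 1.0 kcal/mol that eight of ten keep; the pair's order, called in electronic energy, comes too close to call in free energy.

How often such an estimate holds was counted on some computed cases of the class; for further cases it may hold less often.

Outside that comparison, on the same geometries, the more reliable ωB97M-V/def2-TZVP gives electronic barriers of 14.8 kcal/mol for the trifluoroacetyl member and 15.1 kcal/mol for the acetyl member. By those values the two barriers are too close to rank.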